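`[Pd+:6](<-[P:1](C1CCCCC1)(C1CCCCC1)c1c(-c2c(OC)cccc2OC)cccc1)(<-[OH:5][B-:4](O)(O)[c:2]1sccc1)[c:3]1c2c([s+]([O-])c1)cccc2`

The thienyl ring sits on B4 through C2, and the benzothiophene oxide ring sits on Pd6 through C3. You asked what it costs to bring the thienyl ring over to the metal, and this is the step:

`[Pd+:6](<-[P:1](C1CCCCC1)(C1CCCCC1)c1c(-c2c(OC)cccc2OC)cccc1)(<-[OH:5][B-:4](O)(O)[c:2]1sccc1)[c:3]1c2c([s+]([O-])c1)cccc2>>[Pd:6](<-[P:1](c1ccccc1-c1c(cccc1OC)OC)(C1CCCCC1)C1CCCCC1)(<-[OH:5][B:4](O)O)([c:2]1sccc1)[c:3]1c2c([s+]([O-])c1)cccc2`

As drawn, the step is a transmetalation from boron to palladium. In the drawing Pd6 carries a positive charge and holds C3, P1 and O5, while B4 carries a negative charge and holds C2 and its oxygens. C2 leaves B4 for Pd6, and O5 remains attached to both atoms. The phosphine is dimethoxybiphenylyl dicyclohexylphosphine, bound through P1. The neural network potential OrbMol v2 provided both geometries and energies.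

Working from the drawing alone, the forecaster saw a cationic palladium carrying a strongly donating phosphine and an aryl ligand whose electron-withdrawing, sulfoxide-like ring left the metal fairly electrophilic. The anionic boronate, the forecaster reasoned, already had a long C2-B4 bond polarised toward carbon, and the electron-rich thienyl ring already leaned on Pd6 opposite P1. Most of the organisation therefore seemed paid for at the start, with O5 bridging boron and palladium in a compact four-membered ring. The forecaster pictured an internal electrophilic substitution at C2, with palladium sliding from a loose contact to a true sigma bond while boron relaxed toward a neutral boric acid still held through O5. The donor P1 seemed to oppose a short bond to C2, and the strained ring added its share, so the barrier was not going to vanish. Charge neutralisation between metal and boronate, helped by the rich heteroaryl group, looked enough to keep it modest. At the transition state the forecaster pictured the bond to palladium as almost complete and the transfer as early to central, with boron still clearly attached.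

Now turn to the calculated path. The drawing leaves it out, but C2 bridges B4 and Pd6 from the start. Watch palladium take up the ring first: at the saddle point Pd6-C2 reads 2.13 Å; it is 2.37 Å in the first minimum and 2.02 Å in the second minimum. The guess for the forming bond at the saddle point, 2.22 Å, lay 0.09 Å too long. Then follow the other end of the transfer: in the first minimum C2-B4 is 1.64 Å, at the transition state 2.06 Å. For the breaking bond at the transition state the guess stood at 1.87 Å, 0.19 Å too short. At the saddle point C2 stands opposite P1, and O5 opposite C3. In the first minimum Pd6-O5 is 2.12 Å, at the transition state 2.16 Å, and Pd6-C3 stays at 1.97 Å throughout. The oxygens complete the picture. B4-O5 is 1.45 Å at the saddle, against 1.52 Å in the first minimum and 1.40 Å in the second minimum. The total of the angles between the oxygens at B4 is 330° in the first minimum, 345° at the saddle point and 360° in the second minimum.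

That brings us back to your question.

Energies are gas-phase electronic energy, measured from the first minimum. Your answer is a 10.0 kcal/mol barrier. The path began from one initial conformer. End minus start is 0.9 kcal/mol, too little to call one the lower. On the barrier the forecaster named 10.5 kcal/mol, which is 0.5 kcal/mol too high. The potential approximates ωB97M-V with def2-TZVPD. Treat all of this as a single step of the cycle, from the first minimum through the transition state to the second minimum. The earlier and later steps of the cycle were not calculated.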